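The question: for the step drawn here, what is each molecule on the two sides, which bonds are new and which are gone, and where does the step stand among others of its class?

In `COc1ccccc1[CH2:4][CH2:6][S@@:7](C)=[O:5]>>COc1ccccc1[CH:4]=[CH2:6].C[S:7][OH:5]`, an aryl ring with a methoxy group ortho to the chain sits on C4, and a sulfinyl sulfur, S7, sits on C6. As drawn, from left to right, this step is a sulfoxide syn elimination.

On the left stands one molecule, a sulfoxide in which the two-carbon chain C4-C6 joins the ring to S7. S7 carries a methyl group and the doubly bonded O5, and it is drawn as a stereocentre. C4 carries two hydrogens, and H4 is one of them; C6 is a methylene group between C4 and S7. On the right stand two molecules. One is ortho-methoxystyrene, whose vinyl group is made of C4 and C6, with C6 as the methylene end. The other is methanesulfenic acid, in which S7 is singly bonded to the methyl carbon and to O5, O5 carries the former H4, and the sulfur has no stereo mark. H4 passes from C4 to O5: H4-O5 is the new bond, and H4-C4 breaks. C6-S7 breaks as well, which parts the chain from the sulfur. C4-C6 rises to a double bond.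

The geometries come from B3LYP-D3(BJ)/def2-SVP and stay the same at both levels; electronic energies in the gas phase are used throughout; by reaction energy is meant the difference between the separate, relaxed molecules of the two sides. From B3LYP-D3(BJ)/def2-SVP to ωB97M-V/def2-TZVP this step's reaction energy goes from 12.2 kcal/mol to 20.0 kcal/mol, a shift of +7.8 kcal/mol. Among the 87 steps counted for this class, the median shift is +6.2 kcal/mol and eight of ten fall between +4.6 kcal/mol and +7.3 kcal/mol; this step is among those counted and lies over that span. With a further step of this class in hand, the reaction energy at ωB97M-V/def2-TZVP is estimated as the one at B3LYP-D3(BJ)/def2-SVP plus 6.2 kcal/mol, with a margin of 1.6 kcal/mol, that span's farthest reach from its median; such a margin covers the move from one level to the other and says nothing of the error left at the second. This step by the rule: 12.2 kcal/mol plus 6.2 kcal/mol comes to 18.4 kcal/mol; the calculation at ωB97M-V/def2-TZVP has 20.0 kcal/mol, a gap of 1.6 kcal/mol, inside the margin; a step beyond the span's end nearer the median can still lie inside the margin, which is the span's longer side.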